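`C=CC[N+:4](=[CH2:8])[O-:3].O=C/[CH:2]=[CH:6]/C(F)(F)F`

The ring in which the bonds change holds five atoms: C8, N4 and O3 from one partner, C6 and C2 from the other. As drawn, the reaction is `C=CC[N+:4](=[CH2:8])[O-:3].O=C/[CH:2]=[CH:6]/C(F)(F)F>>C=CC[N:4]1[CH2:8][C@H:6](C(F)(F)F)[C@@H:2](C=O)[O:3]1`. The step drawn here, read from left to right, is a 1,3-dipolar cycloaddition of a nitrone to an alkene. The nitrone `C=CC[N+:4](=[CH2:8])[O-:3]` carries the formal positive charge on N4 and the formal negative charge on O3; C8 is a methylene end, doubly bonded to N4, and N4 also bears an allyl group that stays outside the ring. The alkene `O=C/[CH:2]=[CH:6]/C(F)(F)F` has its double bond between C6 and C2, with the trifluoromethyl group on C6 and the formyl group on C2. The carbon-oxygen double bond of that formyl group is drawn alike on both sides, and so is the carbon-carbon double bond of the allyl group. The drawing demands two new bonds, C8-C6 and O3-C2. C8-N4 drops to a single bond, and C6-C2 drops to a single bond as well. The product `C=CC[N:4]1[CH2:8][C@H:6](C(F)(F)F)[C@@H:2](C=O)[O:3]1` carries a ring of five atoms. The formal charges on N4 and O3 are gone there, while the allyl group stays on N4, the trifluoromethyl group on C6 and the formyl group on C2. The computed transition state is endo, with formyl as the reference group, and s-cis at the carbonyl group on C2.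

The path is followed by its energy and by the two new bonds. Unless the sentence names something else, read every energy as electronic energy at B3LYP-D3(BJ)/def2-SVP in the gas phase and every barrier as measured from the complex of the two partners. The bond orders are of Wiberg's kind, in the IAO basis. The pairs to watch are C8-C6 and O3-C2: at 3% of the stretch of the path in which the bonds change, the electronic energy at B3LYP-D3(BJ)/def2-SVP in the gas phase is 2.3 kcal/mol above the complex of the two partners, with C8-C6 at 2.64 Å (bond order 0.10), O3-C2 at 2.50 Å (0.08). Where does the transition state lie? The transition state is reached at 44% of the stretch of the path in which the bonds change. The step has a barrier that comes to 8.0 kcal/mol in electronic energy above the complex of the two partners at B3LYP-D3(BJ)/def2-SVP in the gas phase, and beside it stands a barrier that comes to 11.9 kcal/mol in electronic energy above the complex of the two partners at ωB97M-V/def2-TZVP//B3LYP-D3(BJ)/def2-SVP in the gas phase. Is that transition state early or late? Early or late is judged here by the bond orders: on average the two forming bonds have come 37% of their way at the transition state (early under 40%, late over 60%), which makes it early; the place on the way, in per cent of the stretch, is a second measure. Do the two new bonds change together or one after the other? Along the path C8-C6 changes before O3-C2. By the calculation, C8-C6 has made half of its change by 46% of the stretch of the path in which the bonds change, and O3-C2 has made half of its change by 67% of that stretch. Along the path the bonds change in one stage. How far have C8-C6 and O3-C2 come at a point past the transition state? At 75% of the stretch of the path in which the bonds change, the electronic energy at B3LYP-D3(BJ)/def2-SVP in the gas phase is 1.4 kcal/mol below the complex of the two partners, with C8-C6 at 1.63 Å (bond order 0.87), O3-C2 at 1.92 Å (0.58). The path goes on beyond the point at 75% of that stretch: the energy there is still 18.9 kcal/mol above the minimum at the product end of the path. The calculation gives a -20.3 kcal/mol reaction energy in electronic energy between the minima at the two ends of the path at B3LYP-D3(BJ)/def2-SVP in the gas phase.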